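`[CH-:7]=[NH2+:4].[H]/N=C(\N)[CH:6]([O:1]C)[NH2:3]`

Two bonds have to form at C7, C7-H3 and C7-O1, and two have to break, H3-N3 and O1-C6. In the same step C7-N4 drops to a single bond and C6-N3 rises to a double bond. In `[CH-:7]=[NH2+:4]`, C7 carries one hydrogen and a formal negative charge, and N4 carries two hydrogens and a formal positive charge. In `[H]/N=C(\N)[CH:6]([NH2:3])[O:1]C`, C6 is bonded to the methoxy oxygen O1, to the amino nitrogen N3 and to the amidine carbon. N3 holds two hydrogens, one of them H3. On the product side, C7 of `C[O:1][CH2:7][NH2:4]` bears H3, its original hydrogen, O1 and N4. In `[H]/[N:3]=[CH:6]\C(N)=N\[H]` the amidine unit remains, and one hydrogen stays on N3. Both products are neutral.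

The saddle point and the minima on both sides were optimised at B3LYP-D3(BJ)/def2-SVP. At the saddle point five of the six named atoms form a ring, and a bond that changes lies outside it. The energies at M06-2X/def2-TZVP and ωB97M-V/def2-TZVP are single points on those geometries. How high is the barrier at each of these levels, and how far apart do the numbers lie? What is the reaction energy at each? For what comes, the level is B3LYP-D3(BJ)/def2-SVP in the gas phase and the energies are given in electronic energy, unless something else is named; a barrier is counted from the separated molecules.

Starting from the geometry's own level, what does each single point do to the barrier? Set against B3LYP-D3(BJ)/def2-SVP, M06-2X/def2-TZVP//B3LYP-D3(BJ)/def2-SVP raises the barrier, counted from the separated molecules, by 10.5 kcal/mol, both in electronic energy in the gas phase. The second single point takes the same reference: set against B3LYP-D3(BJ)/def2-SVP, ωB97M-V/def2-TZVP//B3LYP-D3(BJ)/def2-SVP raises the barrier, counted from the separated molecules, by 9.6 kcal/mol, both in electronic energy in the gas phase.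

The barriers themselves come next, in the same order of levels. With the saddle point and the minima on both sides kept as optimised at B3LYP-D3(BJ)/def2-SVP, the barrier in electronic energy above the separated molecules in the gas phase comes to 15.4 kcal/mol at B3LYP-D3(BJ)/def2-SVP, 25.9 kcal/mol at M06-2X/def2-TZVP and 25.0 kcal/mol at ωB97M-V/def2-TZVP.

Now the reaction energies, in the same order. For the level of the optimisation, the step carries a -35.8 kcal/mol reaction energy in electronic energy between the separate, relaxed molecules of the two sides at B3LYP-D3(BJ)/def2-SVP in the gas phase. Next stands a -35.0 kcal/mol reaction energy in electronic energy between the separate, relaxed molecules of the two sides at M06-2X/def2-TZVP//B3LYP-D3(BJ)/def2-SVP in the gas phase. The last entry is a -33.6 kcal/mol reaction energy in electronic energy between the separate, relaxed molecules of the two sides at ωB97M-V/def2-TZVP//B3LYP-D3(BJ)/def2-SVP in the gas phase.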